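Take the ring of atoms in which the bonds change, and read it from the drawing: `[N-:8]=[N+:6]=[O:1].C[C:5]#[C:9]c1ccc(Br)cc1>>C[c:5]1[n:8][n:6][o:1][c:9]1-c1ccc(Br)cc1`. As drawn, from left to right, this step is a 1,3-dipolar cycloaddition of nitrous oxide to an alkyne. O1, N6 and N8 make up the chain of nitrous oxide, with N6 in the middle. C5 carries the methyl group, C9 carries the bromophenyl ring, and these two carbons are the ends of the alkyne. What has to happen? Two bonds form, O1-C9 and N8-C5, and the chain and the alkyne carbons close into the ring of the product. At the saddle point, the reacting atoms form a ring of five atoms.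

The saddle point and the minima on both sides were optimised at B3LYP-D3(BJ)/def2-SVP, and every other level you meet today is a single point on those geometries. Two questions are open. How high is the barrier at the geometry's own level? And what does each of the other levels give for the barrier and the reaction energy?

Read every energy as electronic energy at B3LYP-D3(BJ)/def2-SVP in the gas phase unless the sentence names something else, and every barrier as measured from the complex of the two partners.

Begin with the geometry's own level. The calculation gives a 28.9 kcal/mol barrier at B3LYP-D3(BJ)/def2-SVP in the gas phase, in electronic energy, above the complex of the two partners. The step as a whole comes out with a -39.3 kcal/mol reaction energy at B3LYP-D3(BJ)/def2-SVP in the gas phase, in electronic energy, between the minima at the two ends of the path.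

Now alter the basis set alone and go to B3LYP-D3(BJ)/def2-TZVP. How high is the barrier there? You now have a 30.7 kcal/mol barrier at B3LYP-D3(BJ)/def2-TZVP//B3LYP-D3(BJ)/def2-SVP in the gas phase, in electronic energy, above the complex of the two partners. Beside it stands a -34.9 kcal/mol reaction energy at B3LYP-D3(BJ)/def2-TZVP//B3LYP-D3(BJ)/def2-SVP in the gas phase, in electronic energy, between the minima at the two ends of the path. Set against B3LYP-D3(BJ)/def2-SVP, B3LYP-D3(BJ)/def2-TZVP//B3LYP-D3(BJ)/def2-SVP raises the barrier, counted from the complex of the two partners, by 1.8 kcal/mol, both in electronic energy in the gas phase.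

Next comes PBE0-D3(BJ)/def2-SVP, with the basis set you started from. Here the saddle point comes out with a 29.3 kcal/mol barrier at PBE0-D3(BJ)/def2-SVP//B3LYP-D3(BJ)/def2-SVP in the gas phase, in electronic energy, above the complex of the two partners. For the whole step you find a -45.2 kcal/mol reaction energy at PBE0-D3(BJ)/def2-SVP//B3LYP-D3(BJ)/def2-SVP in the gas phase, in electronic energy, between the minima at the two ends of the path. Set against B3LYP-D3(BJ)/def2-SVP, PBE0-D3(BJ)/def2-SVP//B3LYP-D3(BJ)/def2-SVP moves the barrier, counted from the complex of the two partners, by 0.4 kcal/mol, which counts as about the same, both in electronic energy in the gas phase.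

What about PBE0-D3(BJ)/def2-TZVP? This single point yields a 30.6 kcal/mol barrier at PBE0-D3(BJ)/def2-TZVP//B3LYP-D3(BJ)/def2-SVP in the gas phase, in electronic energy, above the complex of the two partners. The step itself carries a -42.7 kcal/mol reaction energy at PBE0-D3(BJ)/def2-TZVP//B3LYP-D3(BJ)/def2-SVP in the gas phase, in electronic energy, between the minima at the two ends of the path. Set against B3LYP-D3(BJ)/def2-SVP, PBE0-D3(BJ)/def2-TZVP//B3LYP-D3(BJ)/def2-SVP raises the barrier, counted from the complex of the two partners, by 1.7 kcal/mol, both in electronic energy in the gas phase.

Finally, take M06-2X/def2-TZVP. On the same geometries you get a 36.0 kcal/mol barrier at M06-2X/def2-TZVP//B3LYP-D3(BJ)/def2-SVP in the gas phase, in electronic energy, above the complex of the two partners. Alongside it you have a -38.3 kcal/mol reaction energy at M06-2X/def2-TZVP//B3LYP-D3(BJ)/def2-SVP in the gas phase, in electronic energy, between the minima at the two ends of the path. Set against B3LYP-D3(BJ)/def2-SVP, M06-2X/def2-TZVP//B3LYP-D3(BJ)/def2-SVP raises the barrier, counted from the complex of the two partners, by 7.1 kcal/mol, both in electronic energy in the gas phase.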